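`C/[N+:8]([CH2-:7])=[CH:1]/[C:6](C)=[O:4].C[C:3]#[CH:5]`

What sits on the reacting atoms, before anything is computed? Each member brings a unit of three atoms, C1, N8 and C7. N8 carries a methyl group and a formal positive charge, it is double bonded to C1, and C7 is a methylene end with a formal negative charge. The partner in all four members is propyne, `[CH:5]#[C:3]C`, with its methyl group on C3 and a hydrogen on C5.

Which bonds have to change? In every member two bonds form, C1-C5 and C7-C3. C7-C3 joins the methylene end to the methyl-bearing carbon of propyne, and C1-C5 joins the varied position to the hydrogen-bearing carbon. The drawn product is a ring of five atoms, N8, C7, C3, C5 and C1, with a double bond between C3 and C5, and the C1-N8 double bond has dropped to a single bond. For the acetyl member the whole event is `C/[N+:8]([CH2-:7])=[CH:1]/[C:6](C)=[O:4].C[C:3]#[CH:5]>>C[N:8]1[CH2:7][C:3](C)=[CH:5][C@H:1]1[C:6](C)=[O:4]`.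

Where, then, do the members differ? Only on C1, an atom that takes one of the new bonds. In the acetyl member, `[CH2-:7]/[N+:8](C)=[CH:1]\[C:6](C)=[O:4]`, C1 bears the carbonyl carbon C6, with its oxygen O4 and a methyl group. The hydrogen member, `[CH2:1]=[N+:8]([CH2-:7])C`, has no group there, and C1 is a plain methylene end. The cyano member is `[CH2-:7]/[N+:8](C)=[CH:1]\C#N` and the vinyl member is `C=C/[CH:1]=[N+:8](\[CH2-:7])C`. Three of the four place on C1 a carbon with a multiple bond. That multiple bond ends at oxygen in the acetyl member, at nitrogen in the cyano member and at carbon in the vinyl member.

What would one expect from these drawings alone? The forecaster reasoned that the barrier would depend on how reactive the dipole was and on how much it had to distort and lose conjugation. The forecaster reasoned that nothing on C1 in the hydrogen member would delocalise the charge. That member should keep its highest occupied orbital high and should lose little conjugation on bending, so it should have the lowest barrier. The vinyl group was thought to extend the conjugation and to stabilise the dipole a little, and the forecaster expected a barrier only modestly above that of hydrogen. The cyano and acetyl groups should both withdraw electrons, and they should make the dipole a poorer donor that had to pay more to bend C1 out of conjugation. The acetyl group should conjugate more strongly and should have to twist and lose that overlap. The forecaster expected that the acetyl member would have the highest barrier and that the slender cyano member would stand just below it.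

To test that, energies need a convention: the level is ωB97M-V/def2-TZVP//B3LYP-D3(BJ)/def2-SVP in the gas phase and the energies are given in electronic energy, unless something else is named; a barrier is counted from the separated molecules. On the order of the four: the blind forecast that the barriers would rise in the order the hydrogen member, the vinyl member, the cyano member and the acetyl member holds: in rising order of the barrier in electronic energy above the separated molecules at ωB97M-V/def2-TZVP//B3LYP-D3(BJ)/def2-SVP in the gas phase: the hydrogen member, 1.6 kcal/mol; the vinyl member, 3.6 kcal/mol; the cyano member, 5.7 kcal/mol; the acetyl member, 8.4 kcal/mol. Across the series the calculation gives a range of 6.8 kcal/mol between the lowest and the highest value of the barrier in electronic energy above the separated molecules at ωB97M-V/def2-TZVP//B3LYP-D3(BJ)/def2-SVP in the gas phase in the series.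

A ranking alone leaves open what comes with it, so one quantity has to be taken at a time. The first candidate is the energy of the whole conversion.

In rising order of the reaction energy in electronic energy between the separate, relaxed molecules of the two sides at ωB97M-V/def2-TZVP//B3LYP-D3(BJ)/def2-SVP in the gas phase: the hydrogen member, -86.0 kcal/mol; the vinyl member, -81.1 kcal/mol; the cyano member, -75.9 kcal/mol; the acetyl member, -70.4 kcal/mol.

Does the reaction energy go along with the barrier here?

Among the four members, the reaction energy between the separate, relaxed molecules of the two sides rises with the barrier in electronic energy above the separated molecules at ωB97M-V/def2-TZVP//B3LYP-D3(BJ)/def2-SVP in the gas phase.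

Now the transition state itself, and a definition for what comes next: charges are IAO charges and bond orders are Wiberg bond orders in the IAO basis, at B3LYP-D3(BJ)/def2-SVP. How far along is the reaction at that point? In the calculation, the transition state is early in all four members. A sceptic then wants actual distances, and the bond at the methylene end comes up for inspection.

In rising order of the length of C7-C3 at the transition state: the acetyl member, 2.28 Å; the cyano member, 2.33 Å, and the vinyl member, 2.36 Å, about the same; the hydrogen member, 2.52 Å.

Does that distance go along with the barrier?

Among the four members, in every pair that differs in both, the lower barrier in electronic energy above the separated molecules at ωB97M-V/def2-TZVP//B3LYP-D3(BJ)/def2-SVP in the gas phase goes with the longer C7-C3 distance at the transition state; in one further pair the barrier differs though that distance does not.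

Then the other new bond, C1-C5, needs a look within each member. For the hydrogen member, C1-C5 at the transition state of the hydrogen member, 2.51 Å, and C7-C3, 2.52 Å, are about the same. Its progress is plain as well: at the transition state of the hydrogen member, C1-C5 and C7-C3 are about equally far along. In the vinyl member, C7-C3 at the transition state of the vinyl member, 2.36 Å, is shorter than C1-C5, 2.50 Å. The same question there has this answer: at the transition state of the vinyl member, C7-C3 and C1-C5 are about equally far along. Turning to the cyano member, C1-C5 at the transition state of the cyano member, 2.49 Å, is longer than C7-C3, 2.33 Å. C7-C3 and C1-C5 are about equally far along at the transition state of the cyano member. For the acetyl member, C1-C5 at the transition state of the acetyl member, 2.48 Å, is longer than C7-C3, 2.28 Å.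

One quantity remains to be asked about, the charge on the atom that bears the group.

In rising order of the charge on C1 at the transition state: the hydrogen member, -0.31 e; the cyano member, -0.20 e, and the acetyl member, -0.19 e, about the same; the vinyl member, -0.12 e.

Does that charge go along with the barrier?

Among the four members, in three of the five pairs that differ in both, the lower barrier in electronic energy above the separated molecules at ωB97M-V/def2-TZVP//B3LYP-D3(BJ)/def2-SVP in the gas phase goes with the more negative charge on C1 at the transition state, in the other two with the less negative: the two do not go one way together; in one further pair the barrier differs though that charge does not.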